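`C[Se@@:5](=[O:7])[CH2:9]/[CH:3]=[CH:6]/c1ccoc1`

A methyl group and the oxygen O7 sit on the selenium Se5, and a furan ring sits on the alkene carbon C6, in the reaction `C[Se@@:5](=[O:7])[CH2:9]/[CH:3]=[CH:6]/c1ccoc1>>C[Se:5][O:7][C@@H:6](c1ccoc1)[CH:3]=[CH2:9]`. As drawn, from left to right, this step is a [2,3]-sigmatropic rearrangement of an allylic sulfoxide or selenoxide (the Mislow-Evans type).

What else does the reactant hold at its reacting atoms? Se5 bears a third group, the methylene carbon C9, and O7 is drawn on it by a double bond. The drawing marks Se5 as a stereocentre. C9 is joined to C3, and C3 is joined to C6 by a double bond, drawn trans, with C9 and the furan ring across it from each other. C3 and C6 each carry one hydrogen. The furan is a ring of five atoms, attached to C6 through a ring carbon that is not bonded to the ring oxygen. Neither the furan ring nor the methyl group carries a label.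

Which bonds change? C6-O7 forms, joining the oxygen to the alkene carbon that bears the furan ring. C9-Se5 breaks, and the methylene carbon parts from selenium. Se5-O7 drops to a single bond. C6-C3 drops to a single bond, and C3-C9 rises to a double bond. That is one bond made, one bond lost and three changes of order.

Which atoms take part? Se5, O7, C6, C3 and C9 are the reacting atoms, and at the saddle point they form a ring of five atoms.

What is new in the product, `[CH2:9]=[CH:3][C@@H:6]([O:7][Se:5]C)c1ccoc1`? Oxygen O7 now bridges Se5 and C6. Se5 bears two groups, the methyl group and O7. C6 is a stereocentre, bearing hydrogen, O7, the furan ring and C3. C9 is a terminal methylene end.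

Both barriers are electronic energies in the gas phase, counted from the reactant at its lowest located minimum, on geometries from B3LYP-D3(BJ)/def2-SVP. +8.0 kcal/mol: by so much this step's barrier moves from B3LYP-D3(BJ)/def2-SVP, 8.5 kcal/mol, to ωB97M-V/def2-TZVP, 16.5 kcal/mol. Over 63 steps of the class, computed alike, that change has a median of +12.1 kcal/mol; its middle eight tenths run from +7.2 kcal/mol to +13.2 kcal/mol: this step lies inside that span. Add the class's median to a barrier at B3LYP-D3(BJ)/def2-SVP: in eight of ten or more of these steps the sum lay within 4.9 kcal/mol of the barrier at ωB97M-V/def2-TZVP; on a next step of the class allow for as much. For this step too the sum came within the allowance: 20.6 kcal/mol, 4.1 kcal/mol from its barrier at ωB97M-V/def2-TZVP; without the median added the miss is 8.0 kcal/mol; this step is one of the 63 steps counted.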